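As drawn in `CC(C)(Br)[C:8]#[CH:7].C[BH:5]C>>CC(C)(Br)/[CH:8]=[CH:7]/[B:5](C)C`, C8 of the alkyne carries a carbon bearing bromine and two methyl groups, C7 carries a single hydrogen, and B5 carries two methyl groups and H5. The step drawn here, read from left to right, is a hydroboration of an alkyne by a free monomeric borane, boron and hydrogen adding to one side over four centres. On the left stand two separate molecules, the terminal alkyne `[CH:7]#[C:8]C(C)(C)Br` and dimethylborane `C[BH:5]C`; on the right stands one, the alkenylborane `C[B:5](C)/[CH:7]=[CH:8]/C(C)(C)Br`. The product side has two new bonds: C7-B5, between boron and the terminal carbon, and C8-H5, on the carbon next to the bromine-bearing centre. B5-H5 is gone, and H5 passes from B5 to C8. C7 and C8 are drawn with a triple bond in the alkyne and a double bond in the product. B5 in the product is bonded to three carbons. B5 and H5 stand cis across that double bond as drawn. A reaction energy is the difference between the separate, relaxed molecules of the two sides; the comparison is of electronic energies in the gas phase; both levels are run on one set of geometries, from B3LYP-D3(BJ)/def2-SVP. The reaction energy of this step is -56.8 kcal/mol at B3LYP-D3(BJ)/def2-SVP, -52.5 kcal/mol at B3LYP-D3(BJ)/def2-TZVP: a shift of +4.3 kcal/mol. Within the class, over 104 counted steps, the same change of level shifts the reaction energy by +4.4 kcal/mol in the median, by +4.0 kcal/mol to +5.3 kcal/mol in eight of ten; among those counted, this step lies inside that span. With a further step of this class in hand, the reaction energy at B3LYP-D3(BJ)/def2-TZVP is estimated as the one at B3LYP-D3(BJ)/def2-SVP plus 4.4 kcal/mol, usually to within 0.9 kcal/mol, that span's farthest reach from its median; the margin tells how well the one level can stand in for the other in this class, not how accurate either is. Worked on this step, -56.8 kcal/mol plus 4.4 kcal/mol makes -52.4 kcal/mol, where B3LYP-D3(BJ)/def2-TZVP gives -52.5 kcal/mol, a gap of 0.1 kcal/mol, inside the margin.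

How often such an estimate holds was counted on some computed cases of the class; for further cases it may hold less often.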